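The bonds to be broken in `C[C:7]1=[CH:6][CH2:4][S:5](=O)(=O)[CH2:2][CH:3]=[C:10]1c1ccoc1>>C/[C:7]([CH:6]=[CH2:4])=[C:10](\c1ccoc1)[CH:3]=[CH2:2].O=[S:5]=O` are C4-S5 and C2-S5. As drawn, from left to right, this step is a cheletropic loss of sulfur dioxide from a 2,7-dihydrothiepine 1,1-dioxide to a hexa-1,3,5-triene whose middle double bond is cis along the chain. In the triene that forms, the chain runs cis through the middle double bond, so the two other groups on that bond, one of them a methyl group, stand cis to each other; whether the bond is labelled E or Z depends only on the priority ranks of its groups. The two bonds to sulfur are the only sigma bonds lost, and no two atoms that stand apart in the reactant become bonded.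

The reactant is a seven-membered ring of six carbons and one sulfur. S5 is a sulfone sulfur: it bears two oxygens, each by a double bond, and its two ring neighbours are the methylene carbons C2 and C4. From C2 the ring runs through C3, C10, C7 and C6 back to C4. C3 and C6 each carry one hydrogen. C7 bears a methyl group, and C10 bears a furan ring joined through its beta carbon. The ring double bonds are C10-C3 and C6-C7, and C7-C10 is the single bond that links them.

S5 leaves with both its oxygens as sulfur dioxide, and the carbon chain it leaves behind is open. C4-C6 rises to a double bond, and C3-C2 rises to a double bond. C4 and C2 are now methylene ends, each with two hydrogens and a double bond to its one carbon neighbour. C7-C10 rises to a double bond, with the methyl group on C7 and the furan ring on C10. C6-C7 drops to a single bond, and C10-C3 drops to a single bond, which makes C7 and C10 each the bearer of a vinyl group.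

On geometries from B3LYP-D3(BJ)/def2-SVP throughout: electronic energies in the gas phase, with barriers from the reactant at its lowest located minimum. This step's barrier reads 20.7 kcal/mol at B3LYP/def2-SVP and 22.2 kcal/mol at B3LYP-D3(BJ)/def2-SVP, a move by +1.5 kcal/mol. For that change the class's median is +1.6 kcal/mol over 109 steps computed alike; eight of ten lie between +0.8 kcal/mol and +1.8 kcal/mol; this step lies inside that span. What carries over to a next step computed alike is the barrier at B3LYP/def2-SVP plus the class's median, with an allowance of 0.8 kcal/mol, as an estimate of the barrier at B3LYP-D3(BJ)/def2-SVP: the sum lay that near in eight of ten or more of the steps counted. Left as it stands, this step's 20.7 kcal/mol at B3LYP/def2-SVP lies 1.5 kcal/mol from its barrier at B3LYP-D3(BJ)/def2-SVP; once the median is added the distance is 0.1 kcal/mol (the sum: 22.3 kcal/mol): within the allowance. This step is one of the 109 steps counted. On the same geometries the more reliable ωB97M-V/def2-TZVP gives this step a barrier of 39.5 kcal/mol.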